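Look at what hangs on the reacting atoms. In `N[C:2](O)=[O:5]` the carbonyl carbon C2 carries an amino group and a hydroxyl group besides its double bond to O5. In `C/[CH:9]=[CH:7]\N` the alkene carbon C7 bears the amino group and its neighbour C9 bears the methyl group. The product `C[CH:9]1[O:5][C:2](N)(O)[CH:7]1N` is a ring of four atoms with one oxygen in it. To get there, C7-C2 forms and C9-O5 forms, while C7-C9 drops to a single bond and C2-O5 drops to a single bond. The reacting atoms make a ring of four atoms at the transition state.

From the structures alone, the forecaster reasoned that the nitrogen on C7 should push electron density to C9. A polar attack would then pair C9 with C2, and the forecaster thought that the product asks for the opposite pairing. It reasoned that charge separation could therefore give the new bonds no support. The forecaster argued that the amino and hydroxyl groups on C2 should make that carbon a poorer acceptor still. A costly four-centre passage was what it expected. On the sequence, the forecaster expected C7-C2 to develop ahead of C9-O5, since the nitrogen next to C7 could steady positive character there. The forecaster pictured the carbon-oxygen link closing afterwards, so that the path would run in two stages. It thought that the transition state should lie midway, since both double bonds would have to distort before the new bonds form.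

Now to the path itself, with two conventions said beforehand: what follows is electronic energy at B3LYP-D3(BJ)/def2-SVP in the gas phase wherever nothing else is named, with each barrier counted from the complex of the two partners. Also, the bond orders are of Wiberg's kind, in the IAO basis.

Where do the four atoms stand at the reactant end of the stretch? In the calculation, at 2% of the stretch of the path in which the bonds change the electronic energy at B3LYP-D3(BJ)/def2-SVP in the gas phase is 49.6 kcal/mol above the complex of the two partners, with C7-C2 at 2.30 Å (bond order 0.04), C9-O5 at 2.06 Å (0.06).

What does the top of the climb cost? The saddle point stands as a 71.9 kcal/mol barrier in electronic energy above the complex of the two partners at B3LYP-D3(BJ)/def2-SVP in the gas phase. A single-point check on the same geometry yields a 71.1 kcal/mol barrier in electronic energy above the complex of the two partners at ωB97M-V/def2-TZVP//B3LYP-D3(BJ)/def2-SVP in the gas phase. Concerning that height, the blind forecast of 45.0 kcal/mol for the barrier in electronic energy above the complex of the two partners at B3LYP-D3(BJ)/def2-SVP in the gas phase came out 26.9 kcal/mol too low.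

Where on the stretch is the top? The transition state lies at 37% of the stretch of the path in which the bonds change. As to its position, the blind forecast that the transition state would be central holds: judged by how far the bond changes have come, the transition state is central.

Next, the two new bonds of the ring and when each reaches its midpoint. For the carbon-carbon link, C7-C2 is half changed at 43% of the stretch of the path in which the bonds change, and for the carbon-oxygen link, C9-O5 is half changed at 42% of that stretch. On the sequence of the two, the blind forecast that C7-C2 would change before C9-O5 along the path stays open: the calculation does not settle it. The forecast that the path would run in two stages does not hold: the path has a single stage.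

What remains to look at is the ring close to the product end, where both contacts can be read against ordinary single bonds. There, at 95% of the stretch of the path in which the bonds change the electronic energy at B3LYP-D3(BJ)/def2-SVP in the gas phase is 37.5 kcal/mol above the complex of the two partners, with C7-C2 at 1.71 Å (bond order 0.84), C9-O5 at 1.54 Å (0.87).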